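What can be known before any energy is named? The starting molecule is `N#Cc1cccc([C@:9]2(C(F)(F)F)[CH2:6][C:3](=O)[O:2]2)c1`. It contains a four-membered ring with one oxygen in it. C9 bears a trifluoromethyl group and a benzene ring with a cyano group, and it is bonded to the ring oxygen O2 and to the methylene carbon C6. C3 is the carbonyl carbon of the ring, bonded to C6 and O2, and it carries the one oxygen outside the ring. The ring has four bonds. Each of the two rival paths cuts two of them, and the two it leaves become the double bonds of its products.

One way is the loss of carbon dioxide: `N#Cc1cccc([C@:9]2(C(F)(F)F)[CH2:6][C:3](=O)[O:2]2)c1>>N#Cc1cccc([C:9](C(F)(F)F)=[CH2:6])c1.O=[C:3]=[O:2]`. Here C6-C3 breaks and C9-O2 breaks, while C6-C9 rises to a double bond and O2-C3 rises to a double bond. The small molecule that leaves contains C3 and both its oxygens, and the other product keeps the trifluoromethyl group and the benzene ring on C9.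

The other way is the loss of a ketene: `N#Cc1cccc([C@:9]2(C(F)(F)F)[CH2:6][C:3](=O)[O:2]2)c1>>N#Cc1cccc([C:9](C(F)(F)F)=[O:2])c1.O=[C:3]=[CH2:6]`. Here C6-C9 breaks and O2-C3 breaks, while C6-C3 rises to a double bond and C9-O2 rises to a double bond. C9 ends as a carbonyl carbon bearing the trifluoromethyl group and the benzene ring, and C6 leaves with C3 as the ketene.

The drawings stop there. What has to be known next? How far have the breaking bonds come at each transition state? How high is each barrier? Do the two bonds of a pair move evenly? How is charge spread over the four ring atoms?

Talk of bonds and charges needs a yardstick: the charges are IAO charges and the bond orders are of Wiberg's kind, in the IAO basis, at B3LYP-D3(BJ)/def2-SVP. Follow the loss of carbon dioxide to its transition state, where on average the two breaking bonds stand at 59% of their change in bond order at the transition state of the loss of carbon dioxide path. The loss of a ketene comes to its own transition state, and there on average the two breaking bonds stand at 63% of their change in bond order at the transition state of the loss of a ketene path. A mean over two bonds leaves open how each bond stands, and that question returns below.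

Now the question of height, and an energy needs its convention fixed: barriers are counted from the reactant at its lowest located minimum; unless something else is named they are given in electronic energy, in the gas phase, at ωB97M-V/def2-TZVP//B3LYP-D3(BJ)/def2-SVP. For the climb from the shared reactant, the calculation finds that from the loss of a ketene path to the loss of carbon dioxide path the barrier in electronic energy above the reactant at its lowest located minimum at ωB97M-V/def2-TZVP//B3LYP-D3(BJ)/def2-SVP in the gas phase goes down by 10.2 kcal/mol, from 57.6 kcal/mol to 47.4 kcal/mol. The loss of carbon dioxide path is favoured over the loss of a ketene path, of the paths computed.

Is one set of energies enough for a sceptic? What does a second method make of the same structures? The barrier in electronic energy above the reactant at its lowest located minimum at B3LYP-D3(BJ)/def2-SVP in the gas phase on the loss of carbon dioxide path, 39.7 kcal/mol, is lower than that on the loss of a ketene path, 53.2 kcal/mol. The products are still to be weighed: in the calculation, the reaction energy in electronic energy between the separate, relaxed molecules of the two sides at ωB97M-V/def2-TZVP//B3LYP-D3(BJ)/def2-SVP in the gas phase on the loss of a ketene path, 32.6 kcal/mol, is higher than that on the loss of carbon dioxide path, -9.7 kcal/mol.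

What sets the two transition states apart? Start with the balance between the breaking bonds: the synchronicity at the transition state of the loss of a ketene path, 0.95, is larger than that at the transition state of the loss of carbon dioxide path, 0.62. Which bond has moved further on the carbon dioxide path? At the transition state of the loss of carbon dioxide path, C9-O2 is further along than C6-C3. Where does each transition state stand along its path? As computed, the transition state of the loss of carbon dioxide path is central, and the transition state of the loss of a ketene path is late.

The charges come next, atom by atom around the ring. For the methylene carbon, the charge on C6 at the transition state of the loss of a ketene path, -0.43 e, is more negative than that at the transition state of the loss of carbon dioxide path, -0.37 e. For the carbonyl carbon, the charge on C3 at the transition state of the loss of a ketene path, 0.50 e, is more negative than that at the transition state of the loss of carbon dioxide path, 0.57 e. For the ring oxygen, the charge on O2 at the transition state of the loss of a ketene path, -0.48 e, is more positive than that at the transition state of the loss of carbon dioxide path, -0.51 e. For the carbon bearing the trifluoromethyl group, the charge on C9 at the transition state of the loss of carbon dioxide path, 0.16 e, is more negative than that at the transition state of the loss of a ketene path, 0.29 e.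

Does the charge on C9 at the transition state go along with the barrier here?

In this pair the lower barrier in electronic energy above the reactant at its lowest located minimum at ωB97M-V/def2-TZVP//B3LYP-D3(BJ)/def2-SVP in the gas phase goes with the less positive charge on C9 at the transition state.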